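Student: What happens to the bonds when this ring gives up carbon monoxide, and how high is the barrier of that step?

Tutor: Start with the groups in the drawing. The reactant, `COC(=O)[C:9]1=[C:7](c2c(F)c(F)c(F)c(F)c2F)[N:4](C)[C:10](=[O:1])[C:5]1=[O:2]`, is a ring of five atoms: C9, C7, N4, C10 and C5. N4 carries a methyl group, C7 a pentafluorophenyl group and C9 a methyl ester group, while C10 and C5 are carbonyl carbons with O1 and O2. The other side of the reaction holds two molecules, `COC(=O)[C:9](/[C:7](c1c(F)c(F)c(F)c(F)c1F)=[N:4]/C)=[C:5]=[O:2]` and `[C-:10]#[O+:1]`.

The step drawn here, read from left to right, is a loss of carbon monoxide from a pyrrole-2,3-dione to an imidoylketene.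

Two bonds break, N4-C10 and C10-C5, and they are the two ring bonds of C10. C10 departs with O1 as carbon monoxide, and the ring is open. C10-O1 is drawn as a double bond in the reactant and as a triple bond in the free molecule, with a formal negative charge on C10 and a formal positive charge on O1. The remaining ring atoms form the chain C5, C9, C7, N4. Along that chain, N4-C7 rises to a double bond, which makes up the imidoyl unit. C9-C7 drops to a single bond, and C5-C9 rises to a double bond. C5 then has double bonds to both C9 and O2, and these make up the ketene unit.

The structures are the gas-phase ones throughout, and a solvent model is laid on them in single-point calculations; barriers are told in electronic energy, at B3LYP-D3(BJ)/def2-SVP; the zero of every barrier is the reactant at its lowest located minimum. The barrier of this step is 43.8 kcal/mol in the gas phase, 49.3 kcal/mol in a conductor-like polarizable continuum model of acetonitrile; the shift with the change of medium is +5.5 kcal/mol. Looking at all 245 counted steps of this class, the shift of the barrier has +5.1 kcal/mol as its median and +4.0 kcal/mol to +6.0 kcal/mol as the span of eight in ten; this step belongs to those counted and lies within that span. With a further step of the class in view, its barrier in the gas phase plus 5.1 kcal/mol stands for the one in the conductor-like model of acetonitrile, the margin being 1.1 kcal/mol, the farthest that the span runs from its median; the margin is as wide as the shift scatters in the class and says nothing of a model's accuracy. On the present step 43.8 kcal/mol plus 5.1 kcal/mol comes out at 48.9 kcal/mol; the barrier computed in the conductor-like model of acetonitrile is 49.3 kcal/mol, a distance of 0.4 kcal/mol, inside the margin; the barrier in the gas phase, left as it is, lies 5.5 kcal/mol from the value computed in the conductor-like model of acetonitrile.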